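`O=[c:3]1[o:4][c:6](-c2ccc(Cc3ccccc3)o2)[n:2][s:9]1>>O=[C:3]=[O:4].c1ccc(Cc2ccc([C:6]#[N+:2][S-:9])o2)cc1`

`O=[c:3]1[o:4][c:6](-c2ccc(-c3cc(F)cc(F)c3)o2)[n:2][s:9]1>>O=[C:3]=[O:4].Fc1cc(F)cc(-c2ccc([C:6]#[N+:2][S-:9])o2)c1`

Read from left to right, both reactions drawn here are of one class: each is a loss of carbon dioxide from a 1,3,4-oxathiazol-2-one to a nitrile sulfide.

Both the benzyl member and the 3,5-difluorophenyl member start from the same five-membered ring, built from C3, O4, C6, N2 and S9. C3 is the carbonyl carbon, with its oxygen outside the ring, and it sits between O4 and S9. C6 lies between O4 and N2, with a double bond to N2, and N2 is joined to S9. In both reactions two ring bonds break, C6-O4 and S9-C3, and no new bond forms between atoms that were apart. C3-O4 rises to a double bond, and C3 leaves with both its oxygens as carbon dioxide. C6-N2 is drawn as a triple bond in the other product, the nitrile sulfide, where N2 carries a plus charge, S9 carries a minus charge, and S9 stays bonded to N2.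

C6 carries a furan ring in every structure, attached through a furan carbon next to the furan oxygen. On the other side of that oxygen, the neighbouring furan carbon carries the one group that changes. In the benzyl member it is a methylene carbon leading to a plain phenyl ring. In the 3,5-difluorophenyl member it is a phenyl ring bonded directly to the furan, with two fluorines. This group stands on no atom that gains or loses a bond, and on no neighbour of one: the furan lies between it and C6.

Either member's barrier starts from the reactant at its lowest located minimum; no structure is optimised anew in the solvent model: the geometries are the gas-phase ones; the barriers are told in electronic energy, all of them at B3LYP-D3(BJ)/def2-SVP; a gap is called only where it is larger than 1.0 kcal/mol.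

In the gas phase, the benzyl member has a barrier of 35.0 kcal/mol and the 3,5-difluorophenyl member one of 35.4 kcal/mol: the two lie 0.4 kcal/mol apart, too close to call.

In a conductor-like polarizable continuum model of acetonitrile the barrier is 34.3 kcal/mol for the benzyl member and 35.4 kcal/mol for the 3,5-difluorophenyl member; between the two lies a gap of 1.1 kcal/mol, the benzyl member being the lower.

The barriers move by -0.7 kcal/mol for the benzyl member and by 0.0 kcal/mol for the 3,5-difluorophenyl member between the gas phase and the conductor-like model of acetonitrile; the 3,5-difluorophenyl member's barrier less the benzyl member's makes a gap of +0.4 kcal/mol before the change and of +1.1 kcal/mol after, a move of 0.7 kcal/mol.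

Across 189 counted pairs of 157 reactions in this class, the sizes of the moves have these medians: 1.1 kcal/mol for a barrier, 0.5 kcal/mol for a gap; for eight of ten gaps the move is 1.3 kcal/mol or less; of the 73 pairs whose gap is called in the gas phase, the order is kept in the conductor-like model of acetonitrile by 51, turned round by none and too close to call for 22; this pair is one of those counted.

Turning to a further pair of the class, what the gap is in the gas phase serves as the estimate in the conductor-like model of acetonitrile, and 1.3 kcal/mol is what eight of ten keep within; the barriers themselves move at least twice as far: 1.1 kcal/mol in the median against 0.5 kcal/mol; these numbers are on the change of medium alone, not on how true the continuum model is.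

Worked on this pair: a move of 0.7 kcal/mol, within the 1.3 kcal/mol that eight of ten keep; the order of the two is too close to call in the gas phase and called in the conductor-like model of acetonitrile, with the benzyl member the lower.

How often such an estimate holds was counted on some computed cases of the class; for further cases it may hold less often.

The gas-phase barriers are better taken from ωB97M-V/def2-TZVP, which on the same geometries gives 42.7 kcal/mol for the benzyl member and 43.9 kcal/mol for the 3,5-difluorophenyl member.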